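Notes on one fork. Both paths start from the same two structures, `C[N+:9](=[CH2:1])[CH2-:5]` and `COC[CH:7]=[C:4](C)C`, and both are drawn as the same reaction: `C[N+:9](=[CH2:1])[CH2-:5].COC[CH:7]=[C:4](C)C>>COC[C@@H:7]1[CH2:1][N:9](C)[CH2:5][C:4]1(C)C`. What differs is the name of the path, exo or endo.

Take the dipole. N9 is its middle atom and carries a methyl group, and C1 and C5 are its two methylene ends. C1 is drawn double-bonded to N9, N9 has the positive formal charge, and C5 has the negative one.

Now the alkene. C7 and C4 are its two carbons. C7 holds one hydrogen and the methoxymethyl group, while C4 holds two methyl groups.

Both paths make the same two new bonds, C1-C7 and C5-C4. C1-C7 reaches the carbon with the methoxymethyl group, and C5-C4 reaches the carbon with the two methyl groups. In the same step, C1-N9 drops to a single bond, and C7-C4 drops to a single bond. The new ring holds C1, N9, C5, C4 and C7, five atoms in all, and the drawn product is `COC[C@@H]1CN(C)CC1(C)C`. On both paths the reacting atoms form a ring of five atoms at the transition state.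

Open questions for this fork. At each transition state, how long are C1-C7 and C5-C4, and has one of them come further? How high is each barrier? In what, if anything, do the two paths differ?

A convention for the rest of these notes: the bond orders are of Wiberg's kind, in the IAO basis and the charges are IAO charges, at B3LYP-D3(BJ)/def2-SVP.

Exo path, then. In the optimised structure, C5-C4 at the exo transition state, 2.46 Å, is shorter than C1-C7, 2.55 Å. How far have the two bonds come here? C5-C4 and C1-C7 are about equally far along at the exo transition state.

Endo path, same two questions. The calculation has C1-C7 at the endo transition state, 2.54 Å, is longer than C5-C4, 2.48 Å. And the progress of these two bonds? C5-C4 and C1-C7 are about equally far along at the endo transition state.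

Now the energies. The setting, unless another is named: electronic energy, ωB97M-V/def2-TZVP//B3LYP-D3(BJ)/def2-SVP, the gas phase, with a barrier measured from the separated molecules. Next to each other, the barrier in electronic energy above the separated molecules at ωB97M-V/def2-TZVP//B3LYP-D3(BJ)/def2-SVP in the gas phase on the endo path, 2.0 kcal/mol, and that on the exo path, 1.4 kcal/mol, are about the same. How wide is the gap between them? The barrier in electronic energy above the separated molecules at ωB97M-V/def2-TZVP//B3LYP-D3(BJ)/def2-SVP in the gas phase of the exo path and that of the endo path lie 0.6 kcal/mol apart, which counts as about the same. And the call on the two paths: the exo path and the endo path lie too close to name a winner.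

Where on the path do these saddle points sit? The transition state is early in both paths. Next come distances and charges, path against path: the two paths are about the same in the C1-C7 distance, the C5-C4 distance, the charge on C1, the charge on C5, the charge on C7 and the charge on C4, all at the transition state.

What lies between the two sides of the reaction, starting structures and product? The reaction energy in electronic energy between the separate, relaxed molecules of the two sides at ωB97M-V/def2-TZVP//B3LYP-D3(BJ)/def2-SVP in the gas phase on the endo path, -73.1 kcal/mol, and that on the exo path, -73.1 kcal/mol, are about the same.

Last entry, to read beside the first pair of barriers: the barrier in electronic energy above the separated molecules at B3LYP-D3(BJ)/def2-SVP in the gas phase on the endo path, -3.1 kcal/mol, and that on the exo path, -2.2 kcal/mol, are about the same.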